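`CC(C)/[CH:7]=[S+:4]/[O-:2].FC(F)(F)C[C:9]#[CH:5]`

Two new bonds have to be made here, C7-C9 and O2-C5, in the reaction `CC(C)/[CH:7]=[S+:4]/[O-:2].FC(F)(F)C[C:9]#[CH:5]>>CC(C)[C@H:7]1[S:4][O:2][CH:5]=[C:9]1CC(F)(F)F`. Each joins one end of the sulfine to one end of the alkyne. Nothing has to come off: every atom on the left of the arrow stays in the product. On the left, C7 carries the isopropyl group and a hydrogen and is drawn double to S4, and S4 carries O2, with a plus charge on S4 and a minus charge on O2. In the alkyne, C9 carries the trifluoroethyl group and C5 carries a hydrogen.

The product is a five-membered ring. Walking round it, C7 is bonded to S4, S4 to O2, O2 to C5, C5 to C9, and C9 back to C7. C7-S4 drops to a single bond, and C9-C5 is drawn triple on the left and double on the right. The drawing joins O2 to the hydrogen-bearing carbon C5 and C7 to C9, the carbon with the side chain.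

The step drawn here, read from left to right, is a 1,3-dipolar cycloaddition of a sulfine (a thiocarbonyl oxide) to an alkyne. This sulfine has two forms, and this step starts from the one with the larger group on carbon across from the oxygen; its barrier and reaction energy count from that form alone.

Reading this as a synthetic chemist, I want three things from the calculation: where the transition state sits, what it costs, and what the two new bonds look like along the way. Unless something else is named, barriers are counted from the complex of the two partners and given in electronic energy, in the gas phase, at B3LYP-D3(BJ)/def2-SVP. The bond orders are of Wiberg's kind, in the IAO basis and the charges are IAO charges.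

Where on the way between the two ends does the transition state lie? The transition state comes at 39% of the stretch of the path in which the bonds change. What share of the change in the two forming bonds is done at that transition state? The two forming bonds have made 30% of their change in bond order at the transition state, on average: by that measure (under 40% early, over 60% late) it is early; where it lies on the way, in per cent of the stretch, is another measure. How high is the climb to it? The calculation gives a 16.5 kcal/mol barrier at B3LYP-D3(BJ)/def2-SVP in the gas phase, in electronic energy, above the complex of the two partners. Beside it stands a 24.5 kcal/mol barrier at ωB97M-V/def2-TZVP//B3LYP-D3(BJ)/def2-SVP in the gas phase, in electronic energy, above the complex of the two partners.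

How far apart are C7 and C9, and O2 and C5, around the middle of the stretch? The point at 51% of the stretch of the path in which the bonds change has an electronic energy at B3LYP-D3(BJ)/def2-SVP in the gas phase of 14.2 kcal/mol above the complex of the two partners, with 2.16 Å for C7-C9 (bond order 0.49), 1.96 Å for O2-C5 (0.50). Stay with C7-C9 and O2-C5 at the next point. The point at 97% of that stretch has an energy of -38.0 kcal/mol, with 1.67 Å for C7-C9 (bond order 0.94), 1.42 Å for O2-C5 (1.02). From the point at 97% of that stretch the energy has 24.1 kcal/mol yet to fall to the minimum at the product end of the path. For the step the calculation gives a reaction energy of -62.1 kcal/mol at B3LYP-D3(BJ)/def2-SVP in the gas phase, in electronic energy, between the minima at the two ends of the path. A basis as small as def2-SVP describes oxidised sulfur poorly. On the same geometries the more reliable ωB97M-V/def2-TZVP gives this step a reaction energy of -50.2 kcal/mol.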